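The bonds to make and break can be read straight from the drawing: `c1cc([C@@H:5]([F:9])[CH2:6][SiH3:1])ccn1>>[F:9][SiH3:1].c1cc([CH:5]=[CH2:6])ccn1`. As drawn, from left to right, this step is a four-centre beta-elimination of a 2-substituted ethylsilane. Si1-F9 is the one new bond, while Si1-C6 and C5-F9 break, and F9 passes from C5 to Si1. C6-C5 rises to a double bond. On the left stands a single molecule, a pyridine whose ring carbon opposite the nitrogen carries a two-carbon chain. C5 is the chain carbon joined to the ring. It holds F9 and one hydrogen, and the drawing fixes its configuration, which makes C5 a stereocentre. C6 is the next carbon out, a methylene joining C5 to Si1. Si1 carries three hydrogens besides C6. On the right stand two molecules. One is fluorosilane, in which Si1 holds F9 and three hydrogens. The other is a vinylpyridine, its vinyl group made of C5 and C6. C5 ends up with the ring, C6 and one hydrogen, and C6 ends up with C5 and two hydrogens. The stereocentre at C5 is gone on the product side. The comparison is of electronic energies in the gas phase; one set of geometries, optimised at B3LYP-D3(BJ)/def2-SVP, serves both levels; a reaction energy is the difference between the separate, relaxed molecules of the two sides. For this step the calculation gives a reaction energy of -14.9 kcal/mol at B3LYP/def2-SVP and of -9.7 kcal/mol at B3LYP-D3(BJ)/def2-SVP; the shift is +5.2 kcal/mol. Among the 158 steps counted for this class, the shift has a median of +5.8 kcal/mol, eight of ten from +4.3 kcal/mol to +7.7 kcal/mol; this step is among those counted and lies inside that span. For a further step of this class, add 5.8 kcal/mol to the value at B3LYP/def2-SVP, and the result estimates that step's reaction energy at B3LYP-D3(BJ)/def2-SVP, with a margin of 1.9 kcal/mol, that span's farthest reach from its median; the margin is on the shift between the two levels alone, not on how accurate either level is. For this step the rule yields -14.9 kcal/mol plus 5.8 kcal/mol, that is -9.1 kcal/mol; the value computed at B3LYP-D3(BJ)/def2-SVP is -9.7 kcal/mol, a gap of 0.6 kcal/mol, inside the margin.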